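How far along its path does the saddle point of this ring closure lie, and does it stand where the rest of its class stands?

Let us begin with what the drawing itself tells us, namely which groups sit on or next to the reacting atoms in `O=[C:4]=[C:5](Cl)/[CH:1]=[CH:7]\[CH:9]=[CH2:3]>>O=[C:4]1[CH2:3][CH:9]=[CH:7][CH:1]=[C:5]1Cl`. As drawn, from left to right, this step is a six-electron ring closure of a dienylketene to a cyclohexa-2,4-dienone.

Now take the reactant `[CH2:3]=[CH:9]/[CH:7]=[CH:1]\[C:5](Cl)=[C:4]=O` slowly, atom by atom. At one end of the chain stands C4, the ketene carbon that carries the oxygen. It has a double bond to C5, the other ketene carbon. C5 bears the chlorine atom and is joined to C1. C1 and C7 each bear one hydrogen and share a double bond, and that double bond carries C5 and C9 on the same side as drawn. C9 bears one hydrogen as well and has a double bond to C3, the terminal methylene group at the other end of the chain.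

So look at the two atoms that meet. C4 has its oxygen on it and the chlorine-bearing C5 beside it. C3 bears two hydrogens and has C9 beside it.

Turn next to the product `O=[C:4]1[CH2:3][CH:9]=[CH:7][CH:1]=[C:5]1Cl`. It is a ring of six atoms, and you can read it round as C4, C3, C9, C7, C1, C5 and back to C4. C4 is now a ring carbonyl carbon, flanked by C3 and C5. The chlorine atom is still on C5, C3 is still a methylene group, now inside the ring, and C1, C7 and C9 each keep their one hydrogen.

What has changed between the two drawings? One bond forms: C4-C3 closes the ring. No atom leaves, and the other five changes are changes of order along the chain. C5-C1 rises to a double bond. C7-C9 rises to a double bond. C4-C5 drops to a single bond. C1-C7 drops to a single bond. C9-C3 drops to a single bond. The carbon-oxygen bond is drawn double on both sides, and every atom of the reactant stands in the product.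

At B3LYP-D3(BJ)/def2-SVP in the gas phase: electronic energies, counted from the minimum at the reactant end of the path; a bond's progress is the share made of its change in Wiberg bond order between the path's two ends. 3.5 kcal/mol is the barrier, -36.8 kcal/mol the reaction energy. The saddle point in numbers: C4-C3 2.32 Å (bond order 0.22). The forming bond has come 21% of its way at the saddle point; the 94 steps of its class computed alike show a median of 28%, eight of ten between 25% and 29%: this step lies under the lower end of that span. Of these steps the half with a reaction energy of -28.2 kcal/mol or under has its saddle points at a median of 27%, the other half at 28%: in this class the two halves do not part clearly; this step is of the more downhill half. Beside two other classes computed alike, from the most downhill on, each with its median reaction energy and the median of how far the bonds have come at its saddle points: a 1,3-dipolar cycloaddition of an azomethine imine to an alkyne, 57 steps: -58.7 kcal/mol, 24%; this step's class, 94 steps: -28.2 kcal/mol, 28%; a loss of dihydrogen from a cyclohexa-1,4-diene to an arene, 45 steps: -3.4 kcal/mol, 47%.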